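Question: for the ring opening `[CH2-][C:5]1=[N:3]CC=[N+:9]1C>>C=[C:5]=[N:3]C/C=[N:9]/C`, how high is the barrier at the level that gave the geometries, and how does the number move when other levels are put on those same geometries?

Answer. Start with the groups around the reacting atoms in `[CH2-][C:5]1=[N:3]CC=[N+:9]1C`. C5 is a ring carbon that carries an anionic methylene group outside the ring. Inside the ring it is drawn with a double bond to N3 and a single bond to N9. N9 bears the formal positive charge, a methyl group and a double bond to the neighbouring ring carbon. N3 is joined on its other side to a ring methylene group. In `C=[C:5]=[N:3]C/C=[N:9]/C` the chain is open. The one bond that must go is N9-C5, which breaks. C5 is then the middle atom of a cumulated unit between the former methylene carbon and N3, and N9 is left as a neutral imine nitrogen with its methyl group. Both formal charges of the reactant are gone in the drawn product. At the saddle point the reacting atoms form a ring of five atoms.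

Three things are open. How high is the climb to the saddle point? What does the dispersion term contribute to it? Which way does the number go at the other levels?

First the convention: what follows is electronic energy at B3LYP-D3(BJ)/def2-SVP in the gas phase wherever nothing else is named, with each barrier counted from the minimum at the reactant end of the path. For the climb itself, the calculation gives a 4.0 kcal/mol barrier in electronic energy above the minimum at the reactant end of the path at B3LYP-D3(BJ)/def2-SVP in the gas phase. The two ends of the path are linked by a reaction energy of -11.6 kcal/mol in electronic energy between the minima at the two ends of the path at B3LYP-D3(BJ)/def2-SVP in the gas phase.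

Next comes the level that differs by the dispersion term alone, where the calculation gives a 3.7 kcal/mol barrier in electronic energy above the minimum at the reactant end of the path at B3LYP/def2-SVP//B3LYP-D3(BJ)/def2-SVP in the gas phase. As for that term, at B3LYP-D3(BJ)/def2-SVP, in electronic energy, the D3(BJ) dispersion term moves the barrier, counted from the minimum at the reactant end of the path, by 0.3 kcal/mol, which counts as about the same. For the two end points this single point yields a reaction energy of -13.3 kcal/mol in electronic energy between the minima at the two ends of the path at B3LYP/def2-SVP//B3LYP-D3(BJ)/def2-SVP in the gas phase.

The remaining level is applied in the same way, and the calculation gives a 6.1 kcal/mol barrier in electronic energy above the minimum at the reactant end of the path at M06-2X/def2-TZVP//B3LYP-D3(BJ)/def2-SVP in the gas phase. The two minima are here linked by a reaction energy of -10.7 kcal/mol in electronic energy between the minima at the two ends of the path at M06-2X/def2-TZVP//B3LYP-D3(BJ)/def2-SVP in the gas phase. Set against the starting level, in electronic energy in the gas phase, the change from B3LYP-D3(BJ)/def2-SVP to M06-2X/def2-TZVP//B3LYP-D3(BJ)/def2-SVP raises the barrier, counted from the minimum at the reactant end of the path, by 2.1 kcal/mol.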